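`CC(=O)[N-:8][N+:5](C)=[CH2:1].Fc1cc(F)cc([C:4]#[CH:9])c1`

Two bonds have to be made, C1-C9 and N8-C4, and the reaction that calls for them is `CC(=O)[N-:8][N+:5](C)=[CH2:1].Fc1cc(F)cc([C:4]#[CH:9])c1>>CC(=O)[N:8]1[N:5](C)[CH2:1][CH:9]=[C:4]1c1cc(F)cc(F)c1`. Nothing is drawn as breaking outright, yet C1-N5 drops to a single bond, and C9-C4, triple in the alkyne, stands double in the product.

In the first reactant, N5 bears the formal positive charge and N8 the negative charge, and C1 is the methylene end joined to N5 by a double bond. In the second, C4 carries the difluorophenyl ring and C9 bears a hydrogen. The product is a five-membered ring holding two neighbouring nitrogen atoms. The acetyl group stays on N8, the methyl group stays on N5, and the difluorophenyl ring remains on C4.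

The step drawn here, read from left to right, is a 1,3-dipolar cycloaddition of an azomethine imine to an alkyne.

How high is the saddle point between these two molecules, and how much of that height depends on the kind of energy quoted? An answer needs a convention. Energies are given in electronic energy at ωB97M-V/def2-TZVP//B3LYP-D3(BJ)/def2-SVP in the gas phase and a barrier is counted from the separated molecules, unless something else is named. The saddle point has a barrier of 9.2 kcal/mol at ωB97M-V/def2-TZVP//B3LYP-D3(BJ)/def2-SVP in the gas phase, in electronic energy, above the separated molecules.

What does zero-point energy do to this number? With zero-point energy included, the saddle point has a barrier of 9.9 kcal/mol at ωB97M-V/def2-TZVP//B3LYP-D3(BJ)/def2-SVP in the gas phase, in electronic energy with zero-point energy, above the separated molecules. At B3LYP-D3(BJ)/def2-SVP in the gas phase, electronic energy with zero-point energy in place of electronic energy moves the barrier, counted from the separated molecules, by 0.7 kcal/mol: the two values count as about the same.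

And enthalpy? The same saddle point has a barrier of 9.7 kcal/mol at ωB97M-V/def2-TZVP//B3LYP-D3(BJ)/def2-SVP in the gas phase, in enthalpy, above the separated molecules. At B3LYP-D3(BJ)/def2-SVP in the gas phase, enthalpy in place of electronic energy moves the barrier, counted from the separated molecules, by 0.5 kcal/mol: the two values count as about the same.

Where does the saddle point stand in free energy? The harmonic treatment yields a barrier of 22.5 kcal/mol at ωB97M-V/def2-TZVP//B3LYP-D3(BJ)/def2-SVP in the gas phase, in free energy (harmonic, 1 atm), above the separated molecules. At B3LYP-D3(BJ)/def2-SVP in the gas phase, free energy (harmonic, 1 atm) in place of electronic energy raises the barrier, counted from the separated molecules, by 13.3 kcal/mol.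

The treatment of low modes after Grimme gives each vibration an entropy between that of a harmonic oscillator and that of a free rotor, the closer to the rotor the softer the vibration, while zero-point energy and enthalpy stay harmonic. What does this treatment do here? It yields a barrier of 23.6 kcal/mol at ωB97M-V/def2-TZVP//B3LYP-D3(BJ)/def2-SVP in the gas phase, in free energy (low modes after Grimme, 1 atm), above the separated molecules. At B3LYP-D3(BJ)/def2-SVP in the gas phase, free energy (low modes after Grimme, 1 atm) in place of electronic energy raises the barrier, counted from the separated molecules, by 14.4 kcal/mol.

One choice remains, the standard state. What happens when a reference concentration replaces the reference pressure? The harmonic treatment now yields a barrier of 20.6 kcal/mol at ωB97M-V/def2-TZVP//B3LYP-D3(BJ)/def2-SVP in the gas phase, in free energy (harmonic, 1 M), above the separated molecules. At B3LYP-D3(BJ)/def2-SVP in the gas phase, free energy (harmonic, 1 M) in place of electronic energy raises the barrier, counted from the separated molecules, by 11.4 kcal/mol. The treatment after Grimme yields a barrier of 21.7 kcal/mol at ωB97M-V/def2-TZVP//B3LYP-D3(BJ)/def2-SVP in the gas phase, in free energy (low modes after Grimme, 1 M), above the separated molecules. At B3LYP-D3(BJ)/def2-SVP in the gas phase, free energy (low modes after Grimme, 1 M) in place of electronic energy raises the barrier, counted from the separated molecules, by 12.5 kcal/mol.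

Where does the step lead, once the ring has closed? The step has a reaction energy of -53.4 kcal/mol at ωB97M-V/def2-TZVP//B3LYP-D3(BJ)/def2-SVP in the gas phase, in electronic energy, between the minima at the two ends of the path. It also shows a reaction energy of -52.2 kcal/mol at B3LYP-D3(BJ)/def2-SVP in the gas phase, in electronic energy, between the minima at the two ends of the path.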